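What do the drawn structures alone tell? In `COC(=O)[C:10](Cl)=[CH2:5]` the carbon C10 bears a chlorine atom and a methyl ester group, while C5 is a bare methylene end. In `FC(F)(F)[C:3](=[O:9])[O:6][OH:4]` the carbon C3 bears a trifluoromethyl group, and the peroxy chain runs from C3 through O6 to O4, which carries H4. The products `COC(=O)[C@@:10]1(Cl)[CH2:5][O:4]1` and `[O:6]=[C:3]([OH:9])C(F)(F)F` fix the rest. C5-O4 forms and C10-O4 forms, so O4 ends up in a three-membered ring. O4-O6 breaks, O4-H4 breaks, and H4-O9 forms. In the transition state the ester carbonyl group is s-cis to the reacting C5-C10 double bond.

How high should the climb be? The forecaster reasoned that the trifluoromethyl group would make O4 a strong electrophile. It reasoned that chlorine and ester on C10 should leave the alkene a reluctant nucleophile, and that the two effects would partly cancel. The s-cis shape was expected to add a small cost. For the reaction energy, the forecaster argued that a weak peroxide bond and a pi bond would be traded for two strong carbon-oxygen bonds, and that the step should release much energy despite the small ring.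

Before any number, what is being counted? The convention is this: unless something else is named, an energy here is an electronic energy at ωB97M-V/def2-TZVP on geometries from B3LYP-D3(BJ)/def2-SVP in the gas phase, and a barrier is counted from the separated molecules. For this saddle point the calculation finds a barrier of 23.5 kcal/mol in electronic energy above the separated molecules at ωB97M-V/def2-TZVP//B3LYP-D3(BJ)/def2-SVP in the gas phase. On the height of the climb, the blind forecast of 13.5 kcal/mol for the barrier in electronic energy above the separated molecules at ωB97M-V/def2-TZVP//B3LYP-D3(BJ)/def2-SVP in the gas phase came out 10.0 kcal/mol too low. The blind forecast of -53.0 kcal/mol for the reaction energy in electronic energy between the separate, relaxed molecules of the two sides at ωB97M-V/def2-TZVP//B3LYP-D3(BJ)/def2-SVP in the gas phase came out 3.0 kcal/mol too low.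

Is that barrier the only one that can be quoted? Zero-point energy is the vibrational energy that a molecule keeps even in its lowest state. As to that correction, going from electronic energy to electronic energy with zero-point energy at B3LYP-D3(BJ)/def2-SVP in the gas phase moves the barrier, counted from the separated molecules, by 0.2 kcal/mol, which counts as about the same. Next in line is the enthalpy, where going from electronic energy to enthalpy at B3LYP-D3(BJ)/def2-SVP in the gas phase moves the barrier, counted from the separated molecules, by 0.1 kcal/mol, which counts as about the same. What does the free energy do? The harmonic treatment yields a barrier of 34.3 kcal/mol in free energy (harmonic, 1 atm) above the separated molecules at ωB97M-V/def2-TZVP//B3LYP-D3(BJ)/def2-SVP in the gas phase. How are the low modes handled? With the other treatment the same saddle point has a barrier of 36.3 kcal/mol in free energy (low modes after Grimme, 1 atm) above the separated molecules at ωB97M-V/def2-TZVP//B3LYP-D3(BJ)/def2-SVP in the gas phase. Which standard state is meant? With the harmonic treatment and the other standard state one obtains a barrier of 32.4 kcal/mol in free energy (harmonic, 1 M) above the separated molecules at ωB97M-V/def2-TZVP//B3LYP-D3(BJ)/def2-SVP in the gas phase, and changing both settings leaves a barrier of 34.4 kcal/mol in free energy (low modes after Grimme, 1 M) above the separated molecules at ωB97M-V/def2-TZVP//B3LYP-D3(BJ)/def2-SVP in the gas phase.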